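Student: How far does the barrier of this step differ from one level of theory to the next?

Tutor: Let us begin with the drawing: `CO[C:2]1=[C:8](OC)[C@@H:7](OC(C)=O)[C:9]1=O>>CO[C:2](/[C:8](OC)=[CH:7]/OC(C)=O)=[C:9]=O`. On the left, a four-membered ring holds C2, C8, C7 and C9. C2 and C8 share the ring's double bond, and each of them carries a methoxy group. C7, the neighbour of C8, carries one hydrogen and the acetoxy group. C9 is the ring carbonyl carbon, bonded to both C2 and C7. Now compare the two sides. C9-C7 breaks. C2-C8 drops to a single bond, C8-C7 rises to a double bond, and C9-C2 rises to a double bond. On the right, C9 has double bonds to C2 and to its oxygen.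

As drawn, from left to right, this step is an electrocyclic ring opening of a cyclobutenone to a vinylketene.

The saddle point and the minima on both sides were optimised at B3LYP-D3(BJ)/def2-SVP. Each other level here is a single point on those geometries. What does each level give for the barrier and the reaction energy? How large is the shift against the geometry's own level?

Barriers are counted from the minimum at the reactant end of the path; unless something else is named they are given in electronic energy, in the gas phase, at B3LYP-D3(BJ)/def2-SVP. At the geometry's own level, the calculation finds a barrier in electronic energy above the minimum at the reactant end of the path at B3LYP-D3(BJ)/def2-SVP in the gas phase that comes to 24.3 kcal/mol. The step as a whole carries an 18.2 kcal/mol reaction energy in electronic energy between the minima at the two ends of the path at B3LYP-D3(BJ)/def2-SVP in the gas phase.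

Now take the single points, beginning with M06-2X/6-31G(d). This single point yields a barrier in electronic energy above the minimum at the reactant end of the path at M06-2X/6-31G(d)//B3LYP-D3(BJ)/def2-SVP in the gas phase that comes to 28.3 kcal/mol. For the step as a whole, it yields a 19.6 kcal/mol reaction energy in electronic energy between the minima at the two ends of the path at M06-2X/6-31G(d)//B3LYP-D3(BJ)/def2-SVP in the gas phase. In electronic energy in the gas phase, the change from B3LYP-D3(BJ)/def2-SVP to M06-2X/6-31G(d)//B3LYP-D3(BJ)/def2-SVP raises the barrier, counted from the minimum at the reactant end of the path, by 4.0 kcal/mol.

The remaining level is ωB97X-D/def2-SVP. Here the saddle point stands at a barrier in electronic energy above the minimum at the reactant end of the path at ωB97X-D/def2-SVP//B3LYP-D3(BJ)/def2-SVP in the gas phase that comes to 30.5 kcal/mol. The step as a whole comes with a 23.1 kcal/mol reaction energy in electronic energy between the minima at the two ends of the path at ωB97X-D/def2-SVP//B3LYP-D3(BJ)/def2-SVP in the gas phase. In electronic energy in the gas phase, the change from B3LYP-D3(BJ)/def2-SVP to ωB97X-D/def2-SVP//B3LYP-D3(BJ)/def2-SVP raises the barrier, counted from the minimum at the reactant end of the path, by 6.3 kcal/mol.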